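`CCO[C@H:9]1[CH2:2][C:4](OC)=[N:8]1>>CCO/[CH:9]=[N:8]/[C:4](OC)=[CH2:2]` and `CO[C:4]1=[N:8][C@H:9](C2OCCO2)[CH2:2]1>>CO[C:4](/[N:8]=[CH:9]/C1OCCO1)=[CH2:2]`.

As drawn, from left to right, either reaction is a four-electron ring opening of a 1-azetine.

One swap separates the two: the ethoxy member has an ethoxy group on C9, where the 1,3-dioxolan-2-yl member has a 1,3-dioxolan-2-yl group. The ethoxy group is tied to C9 through its oxygen, and the dioxolane ring through the ring carbon that stands between its two oxygens. Each reactant is a four-membered ring holding one nitrogen. Going round it: C9 bears the varied group and one hydrogen and is a stereocentre, C2 is a methylene, C4 carries a methoxy group and a double bond to N8, and N8 is bonded to C9. In both reactions C2-C9 breaks, and no new bond forms between atoms that were apart. C2-C4 rises to a double bond, N8-C9 rises to a double bond, and C4-N8 drops to a single bond. The varied group therefore sits directly on a reacting atom, at one end of the bond that breaks. Each product is an open chain with C2, C4, N8 and C9 in a row, a methylene end at C2 and the varied group at the far end on C9.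

Either member's barrier starts from the reactant at its lowest located minimum; every barrier below is computed at B3LYP-D3(BJ)/def2-SVP in the gas phase; gaps of 1.0 kcal/mol or less are left uncalled; no structure is optimised anew for the other kind of energy: geometries and harmonic frequencies are those of B3LYP-D3(BJ)/def2-SVP; a free energy here means 298.15 K and an ideal gas at 1 atm for every molecule.

The ethoxy member's barrier stands at 23.3 kcal/mol and the 1,3-dioxolan-2-yl member's at 38.1 kcal/mol in electronic energy, a gap of 14.8 kcal/mol with the ethoxy member as the lower.

In free energy the barrier is 22.3 kcal/mol for the ethoxy member and 35.6 kcal/mol for the 1,3-dioxolan-2-yl member; between the two lies a gap of 13.3 kcal/mol, the ethoxy member being the lower.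

The change from electronic energy to free energy moves the ethoxy member's barrier by -1.0 kcal/mol and the 1,3-dioxolan-2-yl member's by -2.5 kcal/mol; the gap, the 1,3-dioxolan-2-yl member's barrier less the ethoxy member's, goes from +14.8 kcal/mol to +13.3 kcal/mol: a move of 1.5 kcal/mol.

Over 399 counted pairs, made of 336 reactions of this class, barriers move by 1.6 kcal/mol in the median, gaps by 0.3 kcal/mol, each taken without its sign; in eight of ten pairs the gap moves by 0.7 kcal/mol at most; counted over the 266 pairs whose gap is called in electronic energy: the same order in free energy in 251, the other order in none, too close to call in 15; the count takes in this pair too.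

With a further pair of the class in view, what the gap is in electronic energy serves as the estimate in free energy, and eight of ten stay within 0.7 kcal/mol of that; against a gap's 0.3 kcal/mol, a barrier's own median move is 1.6 kcal/mol: twice as much or more; these numbers are on the change of the kind of energy alone, not on how true the harmonic treatment is.

This pair's gap moves by 1.5 kcal/mol, beyond the allowance of 0.7 kcal/mol; and the order stands: the lower barrier is the ethoxy member's in electronic energy and in free energy.

How often such an estimate holds was counted on some computed cases of the class; for further cases it may hold less often.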